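Look at the groups on the reacting atoms in `[cH:8]1[cH:5][cH:6][n:7][n:10][cH:2]1.CCC[CH:9]=[CH2:11]>>CCC[C@@H:9]1[C@@H:2]2[CH:8]=[CH:5][C@@H:6]([N:7]=[N:10]2)[CH2:11]1`. In the ring, C2 sits next to N10 and C6 sits next to N7. On the alkene, C9 carries a propyl chain and C11 is a methylene end. Which bonds must form? C6-C11 forms and C2-C9 forms, C9-C11 drops to a single bond, N7-N10 gains double-bond character, and C8-C5 rises to a double bond. The step drawn here, read from left to right, is a Diels-Alder reaction of an azine with an alkene.

What barrier would you expect from these structures? The forecaster judged both partners poorly suited to the step. It reasoned that the propyl group neither withdrew nor strongly donated electrons, so no push-pull match should arise. The forecaster expected the transition state to pay for pulling C2 and C6 out of the plane and for breaking up the delocalized ring. It thought the two ring nitrogens would help a little by making the carbon framework somewhat electron-poor. And the reaction energy? The forecaster reasoned that two new carbon-carbon sigma bonds should be worth a good deal, but it expected the lost delocalization and the new cage to eat into that. It judged the ring with its two nitrogens less delocalized than an all-carbon ring, so the balance should stay downhill.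

Now to the calculation. The level is ωB97M-V/def2-TZVP//B3LYP-D3(BJ)/def2-SVP in the gas phase, the energies are given in electronic energy and a barrier is counted from the separated molecules, unless something else is named. For this saddle point the calculation finds a 25.6 kcal/mol barrier in electronic energy above the separated molecules at ωB97M-V/def2-TZVP//B3LYP-D3(BJ)/def2-SVP in the gas phase. The blind forecast of 33.0 kcal/mol for the barrier in electronic energy above the separated molecules at ωB97M-V/def2-TZVP//B3LYP-D3(BJ)/def2-SVP in the gas phase turned out 7.4 kcal/mol too high.

But which number do you quote as the barrier? Take the kinds of energy in turn. The first correction brings a 27.3 kcal/mol barrier in electronic energy with zero-point energy above the separated molecules at ωB97M-V/def2-TZVP//B3LYP-D3(BJ)/def2-SVP in the gas phase. The enthalpy of activation is the heat content of the saddle point minus that of the starting molecules, with vibrational and thermal terms included. Here you meet a 26.4 kcal/mol barrier in enthalpy above the separated molecules at ωB97M-V/def2-TZVP//B3LYP-D3(BJ)/def2-SVP in the gas phase. What about free energy? The step then shows a 40.4 kcal/mol barrier in free energy (harmonic, 1 atm) above the separated molecules at ωB97M-V/def2-TZVP//B3LYP-D3(BJ)/def2-SVP in the gas phase. Treat the low modes another way and you get a 40.7 kcal/mol barrier in free energy (low modes after Grimme, 1 atm) above the separated molecules at ωB97M-V/def2-TZVP//B3LYP-D3(BJ)/def2-SVP in the gas phase. Change the standard state and you have a 38.8 kcal/mol barrier in free energy (low modes after Grimme, 1 M) above the separated molecules at ωB97M-V/def2-TZVP//B3LYP-D3(BJ)/def2-SVP in the gas phase. The harmonic treatment at that standard state comes to a 38.5 kcal/mol barrier in free energy (harmonic, 1 M) above the separated molecules at ωB97M-V/def2-TZVP//B3LYP-D3(BJ)/def2-SVP in the gas phase.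

From where do you count? So far the zero has been the separated molecules. Start from the complex and you find a 28.8 kcal/mol barrier in electronic energy above the complex of the two partners at ωB97M-V/def2-TZVP//B3LYP-D3(BJ)/def2-SVP in the gas phase. That same zero in free energy carries a 32.5 kcal/mol barrier in free energy (low modes after Grimme, 1 atm) above the complex of the two partners at ωB97M-V/def2-TZVP//B3LYP-D3(BJ)/def2-SVP in the gas phase.

Where does the step lead? The step has a reaction energy that comes to -13.4 kcal/mol in electronic energy between the separate, relaxed molecules of the two sides at ωB97M-V/def2-TZVP//B3LYP-D3(BJ)/def2-SVP in the gas phase. The blind forecast of -12.0 kcal/mol for the reaction energy in electronic energy between the separate, relaxed molecules of the two sides at ωB97M-V/def2-TZVP//B3LYP-D3(BJ)/def2-SVP in the gas phase turned out 1.4 kcal/mol too high, which counts as a hit. The path has a reaction energy that comes to -8.9 kcal/mol in electronic energy between the minima at the two ends of the path at ωB97M-V/def2-TZVP//B3LYP-D3(BJ)/def2-SVP in the gas phase. The path also has a reaction energy that comes to -3.7 kcal/mol in electronic energy between the minima at the two ends of the path at B3LYP-D3(BJ)/def2-SVP in the gas phase.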